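Start with what sits on the reacting atoms. In `N#C[C:3]#[N+:7][O-:4]` the carbon C3 carries a cyano group and is joined through N7 to the terminal oxygen O4, with formal charges on N7 and O4. In `C[C:9](C)=[CH:2]Cl` the alkene carbon C9 bears two methyl groups, and C2 bears a chlorine and a hydrogen. The product `C[C:9]1(C)[O:4][N:7]=[C:3](C#N)[C@H:2]1Cl` is a five-membered ring. To get there, C3-C2 forms and O4-C9 forms, C3-N7 drops to a double bond and C2-C9 drops to a single bond.

How high would one put the climb from the drawings alone? The forecaster reasoned that the cyano group makes the dipole keener to take electrons from the alkene, which should help. It reasoned that the trisubstituted alkene and the quaternary carbon being made at the oxygen end should cost something. The chlorine was thought to make the alkene a poorer partner. The forecaster concluded that the barrier should lie somewhat above that of a plain alkene. For the reaction energy, the forecaster argued that trading two pi bonds for two sigma bonds should release a great deal. It thought the cyano group steadies the starting dipole and that the quaternary centre should take a bit back.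

Now the numbers need a convention: energies are given in electronic energy at ωB97M-V/def2-TZVP//B3LYP-D3(BJ)/def2-SVP in the gas phase, unless something else is named, and a barrier is counted from the separated molecules. For this saddle point, whose reacting atoms make a ring of five, the calculation gives a 14.3 kcal/mol barrier in electronic energy above the separated molecules at ωB97M-V/def2-TZVP//B3LYP-D3(BJ)/def2-SVP in the gas phase. On the height of the climb, the blind forecast of 11.0 kcal/mol for the barrier in electronic energy above the separated molecules at ωB97M-V/def2-TZVP//B3LYP-D3(BJ)/def2-SVP in the gas phase was 3.3 kcal/mol too low. The blind forecast of -43.0 kcal/mol for the reaction energy in electronic energy between the separate, relaxed molecules of the two sides at ωB97M-V/def2-TZVP//B3LYP-D3(BJ)/def2-SVP in the gas phase was 9.4 kcal/mol too high.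

The same saddle point can be quoted from another starting point. The two molecules can pair up before they react, and from that pair the computed figure is an 18.8 kcal/mol barrier in electronic energy above the complex of the two partners at ωB97M-V/def2-TZVP//B3LYP-D3(BJ)/def2-SVP in the gas phase. At the level of the geometry itself, counted from the complex of the two partners the barrier in electronic energy at B3LYP-D3(BJ)/def2-SVP in the gas phase is 6.5 kcal/mol higher than counted from the separated molecules. One caution: in a basis of this size each partner borrows the other's basis functions once the two are close, which lowers the complex and the transition state by a few kcal/mol against the separated molecules (basis-set superposition).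

Next comes the choice of method on fixed geometries: on the geometries optimised at B3LYP-D3(BJ)/def2-SVP, the saddle point's and those of the minima on both sides, the barrier in electronic energy above the separated molecules in the gas phase comes to 10.6 kcal/mol at B3LYP-D3(BJ)/def2-SVP, 13.2 kcal/mol at PBE0-D3(BJ)/def2-TZVP, 14.9 kcal/mol at ωB97X-D/6-311+G(d,p) and 14.3 kcal/mol at ωB97M-V/def2-TZVP. Against the geometry's own method, going from B3LYP-D3(BJ)/def2-SVP to PBE0-D3(BJ)/def2-TZVP//B3LYP-D3(BJ)/def2-SVP, in electronic energy in the gas phase, raises the barrier, counted from the separated molecules, by 2.6 kcal/mol. Likewise, going from B3LYP-D3(BJ)/def2-SVP to ωB97X-D/6-311+G(d,p)//B3LYP-D3(BJ)/def2-SVP, in electronic energy in the gas phase, raises the barrier, counted from the separated molecules, by 4.3 kcal/mol.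

That leaves the medium. For the polar case, going from the gas phase to the SMD (solvation model based on density) continuum model of acetonitrile at B3LYP-D3(BJ)/def2-SVP, in electronic energy, moves the barrier, counted from the separated molecules, by 0.4 kcal/mol, which counts as about the same. For the unpolar one, going from the gas phase to a conductor-like polarizable continuum model of toluene at B3LYP-D3(BJ)/def2-SVP, in electronic energy, moves the barrier, counted from the separated molecules, by 0.3 kcal/mol, which counts as about the same.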